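`CCOC(=O)[C:3]#[N+:6][O-:7].C/[CH:4]=[CH:1]/C=O`

Look at the ring of atoms in which the bonds change: C3, N6 and O7 of the one molecule, C4 and C1 of the other. At the saddle point these reacting atoms form a ring of five. The whole step is `CCOC(=O)[C:3]#[N+:6][O-:7].C/[CH:4]=[CH:1]/C=O>>CCOC(=O)[C:3]1=[N:6][O:7][C@@H:4](C)[C@@H:1]1C=O`.

Read the partners as drawn. In `CCOC(=O)[C:3]#[N+:6][O-:7]` the carbon C3 carries the ester group, is triply bonded to N6, and N6 holds a formal positive charge next to the negative O7. In `C/[CH:4]=[CH:1]/C=O` the double bond C1-C4 has the aldehyde group on C1 and a methyl group on C4. What has to happen? C3-C1 forms and O7-C4 forms, two new bonds in the same step. C3-N6 drops to a double bond, and C1-C4 drops to a single bond. You arrive at `CCOC(=O)[C:3]1=[N:6][O:7][C@@H:4](C)[C@@H:1]1C=O`, with the aldehyde on C1 beside C3 and the methyl on C4 beside O7.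

Now the energies, and you need a convention for them: what follows is electronic energy at B3LYP-D3(BJ)/def2-SVP in the gas phase wherever nothing else is named, with each barrier counted from the separated molecules. The saddle point and the minima on both sides were optimised there; every other level is a single point on those structures. How much does the barrier depend on the level you name with it? And what is the share of the dispersion term?

Take the shifts one by one, starting with the same functional and the other basis set. The calculation finds that going from B3LYP-D3(BJ)/def2-SVP to B3LYP-D3(BJ)/6-31G(d)//B3LYP-D3(BJ)/def2-SVP, in electronic energy in the gas phase, lowers the barrier, counted from the separated molecules, by 1.1 kcal/mol. With the dispersion term left out as well, going from B3LYP-D3(BJ)/def2-SVP to B3LYP/6-31G(d)//B3LYP-D3(BJ)/def2-SVP, in electronic energy in the gas phase, raises the barrier, counted from the separated molecules, by 7.1 kcal/mol. What does the term itself do? Here at B3LYP-D3(BJ)/def2-SVP, in electronic energy, the D3(BJ) dispersion term lowers the barrier, counted from the separated molecules, by 8.2 kcal/mol. Next in the row, going from B3LYP-D3(BJ)/def2-SVP to PBE0-D3(BJ)/def2-SVP//B3LYP-D3(BJ)/def2-SVP, in electronic energy in the gas phase, moves the barrier, counted from the separated molecules, by 0.4 kcal/mol, which counts as about the same. Finally, going from B3LYP-D3(BJ)/def2-SVP to ωB97M-V/def2-TZVP//B3LYP-D3(BJ)/def2-SVP, in electronic energy in the gas phase, raises the barrier, counted from the separated molecules, by 5.1 kcal/mol.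

How high, then, is the barrier at each level? Computed throughout, keeping the structures of the saddle point and of the minima on both sides as B3LYP-D3(BJ)/def2-SVP gave them, the barrier in electronic energy above the separated molecules in the gas phase is 5.1 kcal/mol at B3LYP-D3(BJ)/def2-SVP, 12.1 kcal/mol at B3LYP/6-31G(d), 13.3 kcal/mol at B3LYP/def2-SVP, 3.9 kcal/mol at B3LYP-D3(BJ)/6-31G(d), 5.5 kcal/mol at PBE0-D3(BJ)/def2-SVP and 10.1 kcal/mol at ωB97M-V/def2-TZVP.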